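Let us put the step on the board and read it slowly: `CC(C)c1cc[n:3][c:1]([N:4]=[N+:6]=[N-:2])c1>>CC(C)c1cc[n:3]2[c:1](c1)[n:4][n:6][n:2]2`.

The forecaster pictured one motion at the outset, the terminal azide nitrogen N2 swinging over toward the ring nitrogen N3.

As drawn, from left to right, this step is an azide-tetrazole ring closure.

Let us read what is drawn. The pyridine ring holds five carbons and N3. It carries the azide chain on C1, the carbon next to N3, and the chain runs from C1 through N4 and N6 to N2. The chain has a formal plus charge on N6 and a formal minus charge on N2. An isopropyl group sits on the ring carbon opposite N3. The new bond N3-N2 forms between the ring nitrogen and the end of the chain, so a ring closes. On the right-hand side the product shows a five-membered ring fused to the six-membered ring, and both formal charges are gone. As drawn, one bond forms and none breaks.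

The forecaster reasoned that the lone pair on N3 would act as the nucleophile. It reasoned that N3 would donate that pair to make the new bond. The azide should bend out of its near-linear shape, and the main change in geometry should be an angle change at N6 with a pivot about C1-N4. The forecaster assumed that the isopropyl group would help N3 only slightly. The forecaster argued that the pyridine ring would have to pay a price and that the azide would have to pay for its bend. The forecaster guessed a barrier from these two costs. It reasoned that the gas phase would offer the bent structure no polar help and that the barrier should sit in the upper part of its range. The forecaster also guessed a definite distance between N3 and N2 at the saddle point. The forecaster expected the azide to be only partly bent there, with the rehybridisation still to come. It concluded that the transition state would be early.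

We have three questions on the board now, and we take them in turn: how high is the climb, how long is the new bond at the saddle point, and how far along the path does that point sit.

Now we turn to the calculation. What follows is free energy (low modes after Grimme, 1 M) at ωB97M-V/def2-TZVP on geometries from B3LYP-D3(BJ)/def2-SVP in the gas phase wherever nothing else is named, with each barrier counted from the reactant at its lowest located minimum. As for the climb itself, the barrier in free energy (low modes after Grimme, 1 M) above the reactant at its lowest located minimum in the gas phase, always with the saddle point and the minima on both sides as optimised at B3LYP-D3(BJ)/def2-SVP, comes to 20.5 kcal/mol at B3LYP-D3(BJ)/def2-SVP, 22.4 kcal/mol at M06-2X/6-311+G(d,p), 20.7 kcal/mol at PBE0-D3(BJ)/def2-SVP, 21.8 kcal/mol at ωB97X-D/def2-SVP and 20.0 kcal/mol at ωB97M-V/def2-TZVP. The blind forecast of 24.0 kcal/mol for the barrier in free energy (low modes after Grimme, 1 M) above the reactant at its lowest located minimum at ωB97M-V/def2-TZVP//B3LYP-D3(BJ)/def2-SVP in the gas phase was 4.0 kcal/mol too high.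

Next we change the medium. Going from the gas phase to a conductor-like polarizable continuum model of acetonitrile at B3LYP-D3(BJ)/def2-SVP, in electronic energy, lowers the barrier, counted from the reactant at its lowest located minimum, by 1.5 kcal/mol. A second line on the board says that going from the gas phase to the SMD (solvation model based on density) continuum model of acetonitrile at B3LYP-D3(BJ)/def2-SVP, in electronic energy, lowers the barrier, counted from the reactant at its lowest located minimum, by 2.3 kcal/mol. Two more lines cover the other medium. Going from the gas phase to a conductor-like polarizable continuum model of toluene at B3LYP-D3(BJ)/def2-SVP, in electronic energy, moves the barrier, counted from the reactant at its lowest located minimum, by 0.8 kcal/mol, which counts as about the same. Going from the gas phase to the SMD (solvation model based on density) continuum model of toluene at B3LYP-D3(BJ)/def2-SVP, in electronic energy, lowers the barrier, counted from the reactant at its lowest located minimum, by 1.4 kcal/mol.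

That leaves the balance of the step. For the step as a whole, the calculation finds a -2.8 kcal/mol reaction energy in free energy (low modes after Grimme, 1 M) between the separate, relaxed molecules of the two sides at ωB97M-V/def2-TZVP//B3LYP-D3(BJ)/def2-SVP in the gas phase.

Now the saddle point itself. The optimised structure has a single imaginary frequency of 269i cm-1, and the path runs in one stage.

The one bond that forms comes next. The computed geometry has N3-N2 measuring 1.99 Å at the transition state. The forecast of 2.00 Å for N3-N2 was 0.01 Å too long, which counts as a hit. Beside it we write N3-N2 measuring 1.35 Å at the product end of the path.

How far have the bonds come? One more note: by bond order is meant the Wiberg bond order in the IAO basis, by charge the IAO charge, at B3LYP-D3(BJ)/def2-SVP. On the board we now collect an N3-N2 bond order of 0.44 at the transition state, a C1-N4 bond order of 1.18 and an N6-N2 bond order of 2.09. We set the charges in pairs, a charge of -0.32 e on N3 at the reactant end of the path beside a charge of -0.19 e on N3 at the transition state. The other partner in the new bond has a charge of -0.14 e on N2 at the reactant end of the path beside a charge of -0.07 e on N2 at the transition state. N3-N2 stands at 36% of its change in bond order. The blind forecast that the transition state would be early holds: this is an early transition state.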